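How far along its path does the saddle point of this chloroketene step lie, and where does it stand among the steps of its class?

Let us begin with what is drawn and take the groups one atom at a time: `O=[C:6]=[CH:4]Cl.C1CCC(C[CH:1]=[O:7])C1>>O=[C:6]1[C@H:4](Cl)[C@H:1](CC2CCCC2)[O:7]1`. On the one side stands chloroketene, `O=[C:6]=[CH:4]Cl`. Its C4 carries one chlorine and one hydrogen and is doubly bonded to C6. Besides C4, the only neighbour of C6 is an oxygen, also joined by a double bond. On the other side stands the aldehyde, `[O:7]=[CH:1]CC1CCCC1`. Its C1 carries one hydrogen and is doubly bonded to O7, and O7 bears no further group. The remaining substituent on C1 is a methylene group, and this methylene is attached to a cyclopentane ring. The ring therefore stands one atom away from C1, and the methylene is the group right next to it. On the right of the arrow is the product, `O=C1O[C@@H](CC2CCCC2)[C@H]1Cl`.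

The step drawn here, read from left to right, is a [2+2] cycloaddition of a ketene with a carbonyl compound to a beta-lactone.

Now follow the labelled atoms from left to right. The two molecules share no bond at the start, and two bonds form between them. The new bond C4-C1 joins the chlorine-bearing carbon of the ketene to the aldehyde carbon. The new bond C6-O7 joins the central carbon of the ketene to the aldehyde oxygen. Two of the double bonds are touched as well: C4-C6 drops to a single bond, and C1-O7 drops to a single bond. Both connections survive in the product, and the step removes no atom.

Read the product next. It holds a four-membered ring. Going round it, we meet C6, C4, C1 and O7, and then return to C6. The oxygen on C6 stays doubly bonded to it and now stands outside the ring. The chlorine and the hydrogen remain on C4, which lies between C6 and C1. The hydrogen and the methylene group remain on C1, which lies between C4 and O7. Both C4 and C1 are drawn as stereocentres in the product. The cyclopentane ring comes through the step as drawn, attached to the same methylene group.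

A bond's progress is the share made of its change in Wiberg bond order from end to end of the path; the energies, electronic, in the gas phase, at B3LYP-D3(BJ)/def2-SVP, count from the complex of the two partners. The step has a barrier of 19.5 kcal/mol and a reaction energy of -31.3 kcal/mol. At the saddle point C4-C1 measures 2.35 Å (bond order 0.25) and C6-O7 measures 1.78 Å (bond order 0.43). There the two forming bonds have come 33% of their way on the mean; in its class, 342 steps computed alike, the median is 34% and eight of ten lie between 29% and 41%: this step lies inside that span. Cut in two at their median reaction energy, -30.7 kcal/mol, these steps part so: the more downhill half has its saddle points at a median of 32%, the other half at 36%: 4 points apart, the more downhill half the less far along, but step by step the tie is weak (a correlation of +0.33 between reaction energy and progress; under +0.50): in this class the two halves do not part clearly; this step is of the more downhill half. From class to class: of the 87 classes computed alike, the third whose median reaction energies are the most downhill (-107.9 kcal/mol to -31.5 kcal/mol) has its classes' saddle points at a median of 27%, the middle third 39%, the third at the uphill end (-9.5 kcal/mol to +39.7 kcal/mol) 51%; this step's class, at -30.7 kcal/mol, is of the middle third; for related steps textbooks know this direction, the more downhill the earlier the saddle point, as the Hammond postulate. Eight of ten or more of the steps of this step's class keep within 7 points of its median; allow for as much on a next step of the class.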